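In `FC(F)[C:7]([O:3][CH2:2][CH:5]=[CH2:9])=[S:1]>>FC(F)[C:7](=[O:3])[S:1][CH2:9][CH:5]=[CH2:2]`, a difluoromethyl group sits on C7, the carbon that bears both S1 and O3. As drawn, from left to right, this step is a [3,3] rearrangement of an O-allylic thiono compound to the S-allylic thiolo compound, drawn as one step. The reactant is a thionoester: C7 is double-bonded to S1 and singly bonded to O3, and O3 carries an allyl chain. In that chain the methylene carbon C2 is bonded to O3, C5 carries one hydrogen, and C9 is the methylene end of the double bond to C5. Hydrogen is the only substituent on these three chain carbons. The product is the thioester with the allyl chain on S1, joined through C9. The new bond S1-C9 forms, and O3-C2 breaks. C7-O3 rises to a double bond, and S1-C7 drops to a single bond. C2-C5 rises to a double bond, and C5-C9 drops to a single bond. Nothing was optimised in a solvent model: the gas-phase geometries are kept, and the energy in such a model is computed on them as they are; as its zero a barrier has the reactant at its lowest located minimum; all barriers rest on electronic energies from B3LYP-D3(BJ)/def2-SVP. This step's barrier is 26.6 kcal/mol in the gas phase and 24.6 kcal/mol in a conductor-like polarizable continuum model of acetonitrile, a shift of -2.0 kcal/mol with the change of medium. In the class as counted, 367 steps, the shift of the barrier has -1.6 kcal/mol as its median and -2.5 kcal/mol to -0.5 kcal/mol as the span of eight in ten; this step belongs to those counted and lies within that span. If a further step of this class is in question, the estimate of the barrier in the conductor-like model of acetonitrile is the value in the gas phase less 1.6 kcal/mol; that estimate has a margin of 1.1 kcal/mol, the span's greatest distance from the median; that margin is on the change of medium alone; at 1.1 kcal/mol the margin is over half of the median's 1.6 kcal/mol: the rule says which way the barrier shifts rather than how far. For the step at hand, 26.6 kcal/mol less 1.6 kcal/mol gives 25.0 kcal/mol; in the conductor-like model of acetonitrile the calculation finds 24.6 kcal/mol, and that leaves 0.4 kcal/mol, inside the margin; without the 1.6 kcal/mol of the rule the gap is 2.0 kcal/mol.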